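Look at what sits on the reacting atoms in this step, as drawn: `[H]/[N:1]=[CH:7]\[CH2:2][CH:5](O)[CH3:3]>>O[CH:5]=[CH2:3].[NH2:1][CH:7]=[CH2:2]`. By its class are meant the steps of two public data sets, computed anew, that share its pattern of bonds formed, broken and changed in order between the same elements.

You have one molecule on the left, `[H]/[N:1]=[CH:7]\[CH2:2][CH:5]([CH3:3])O`, and you can read it as a chain: C3, C5, C2 and C7 in a row, with N1 at the far end. What stands at each end of that chain? At one end you find C3, a methyl carbon, and H3 is one of its three hydrogens. At the other end you find an imine group: C7 bears one hydrogen and is double-bonded to N1, and N1 bears one hydrogen of its own. What lies between the two ends? C5 carries a hydroxyl group and one hydrogen, and C2 is a methylene group with two hydrogens, joined to C5 on one side and to C7 on the other.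

Now, which bonds have to change? Take the hydrogen first. The C3-H3 bond breaks, and the N1-H3 bond forms. Then the chain itself: the C5-C2 bond breaks, and you are left with two fragments. C5-C3 rises to a double bond. C2-C7 rises to a double bond, and C7-N1 drops to a single bond. That makes two bonds broken, one formed and three changed in order. And what shape do the reacting atoms take at the saddle point? They form a ring of six atoms: N1, H3, C3, C5, C2 and C7.

The step ends in two molecules: `[CH2:3]=[CH:5]O`, with the hydroxyl group still on C5, and `[CH2:2]=[CH:7][NH2:1]`, with two hydrogens on N1, H3 one of them.

Electronic energies in the gas phase, barriers from the minimum at the reactant end of the path; both levels on geometries from B3LYP-D3(BJ)/def2-SVP. From M06-2X/def2-TZVP to ωB97M-V/def2-TZVP this step's barrier goes from 60.2 kcal/mol to 61.7 kcal/mol: by +1.5 kcal/mol. In its class, 41 steps computed alike, the same change comes to +1.7 kcal/mol in the median and to between +0.6 kcal/mol and +2.3 kcal/mol in eight of ten: this step lies inside that span. In eight of ten or more of these steps the class's median, added to the barrier at M06-2X/def2-TZVP, gave the barrier at ωB97M-V/def2-TZVP to within 1.1 kcal/mol: on a next step of the class computed alike allow for that much. For this step too the sum came within the allowance: 61.9 kcal/mol, 0.2 kcal/mol from its barrier at ωB97M-V/def2-TZVP; without the median added the miss is 1.5 kcal/mol; this step is itself among the 41 steps counted.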